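`CCC[N+:9](=[CH2:1])[B-:3](F)(F)[CH2:6]/[CH:8]=[CH:7]/C>>CCC[N:9]([CH2:1][C@H:7](C)[CH:8]=[CH2:6])[B:3](F)F`

`C/[CH:7]=[CH:8]/[CH2:6][B-:3](F)(F)[N+:9](C1CC1)=[CH2:1]>>C[C@H:7]([CH2:1][N:9](C1CC1)[B:3](F)F)[CH:8]=[CH2:6]`

Each of the two reactions drawn here, read from left to right, is a transfer of the allyl group from boron to the imine carbon within the adduct of an allylborane with an imine, over a ring of six, giving an aminoborane.

The propyl member and the cyclopropyl member share one reacting core. Each reactant is an adduct in which nitrogen N9, formally positive, is bonded to boron B3, formally negative, and doubly bonded to the methylene carbon C1. B3 also carries two fluorines and the allyl chain, attached through C6; in that chain C8 and C7 are joined by a double bond, and C7 bears a methyl group. In each reaction C7-C1 forms and C6-B3 breaks. C8-C6 rises to a double bond, C7-C8 drops to a single bond, and N9-C1 drops to a single bond. C1, C7, C8, C6, B3 and N9 are the six atoms of the ring. The two reactions differ in one group, the one on N9: an open chain of three carbons in the propyl member and a ring of three carbons in the cyclopropyl member. N9 is itself one of the ring atoms, and it stands next to C1, which gains the new bond, and next to B3, which loses its bond to C6. Each product is an aminoborane, with N9 bonded to C1, to B3 and to the varied group; B3 keeps its two fluorines, and C7 now carries C1, the methyl group and a vinyl group made of C8 and C6.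

Both kinds of energy rest on the geometries computed at B3LYP-D3(BJ)/def2-SVP, and the harmonic frequencies are computed there too; both members' barriers are counted from the reactant at its lowest located minimum; no lower barrier is named where the two lie within 1.0 kcal/mol; all barriers here come from one level, B3LYP-D3(BJ)/def2-SVP, in the gas phase; a free energy here means 298.15 K and an ideal gas at 1 atm for every molecule.

In electronic energy the barrier is 5.9 kcal/mol for the propyl member and 6.6 kcal/mol for the cyclopropyl member; the gap, 0.7 kcal/mol, is too close to call.

The barriers in free energy are 7.5 kcal/mol for the propyl member and 8.8 kcal/mol for the cyclopropyl member; the propyl member's is the lower by 1.3 kcal/mol.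

From electronic energy to free energy the propyl member's barrier moves by +1.6 kcal/mol and the cyclopropyl member's by +2.2 kcal/mol; the gap between the two, counted as the cyclopropyl member's barrier less the propyl member's, changes from +0.7 kcal/mol to +1.3 kcal/mol, by 0.6 kcal/mol.

Across 182 counted pairs of 134 reactions in this class, by size, the median move is 1.6 kcal/mol for a barrier and 0.3 kcal/mol for a gap, and eight gaps of ten move by 0.6 kcal/mol or less; where the gap is called in electronic energy, in 117 pairs, the order holds in free energy in 106, turns in none and is too close to call in 11; the class's count takes in this pair too.

With a further pair of the class in view, what the gap is in electronic energy serves as the estimate in free energy, and eight of ten stay within 0.6 kcal/mol of that; a single barrier is another matter: its median move, 1.6 kcal/mol, is at least twice the gap's, 0.3 kcal/mol; none of these numbers says how accurate the harmonic treatment is.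

This pair's own move of the gap, 0.6 kcal/mol, lies within the 0.6 kcal/mol that covers eight cases of ten; in electronic energy the two are too close to call; in free energy the propyl member has the lower barrier.

How often such an estimate holds was counted on some computed cases of the class; for further cases it may hold less often.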